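Student: How would I work out by hand what the saddle point looks like when dihydrogen adds to a formyl group, and how high it sits?

Let me set the problem properly. The reaction is `N/N=C\N[CH:8]=[O:2].[H][H]>>N/N=C\N[CH2:8][OH:2]`. For the convention, the level is B3LYP-D3/TZVP in the gas phase and the energies are given in electronic energy, unless something else is named; a barrier is counted from the separate reactants, each as the data set optimised it on its own. The saddle point and the energies, at B3LYP-D3/TZVP, come from the RGD1 data set, which assigned the saddle point to this reaction with a trained classifier and reports no path followed from it at a DFT level; ours, on the data set's geometries, are the bond orders and charges, at B3LYP-D3(BJ)/def2-SVP. Wanted are the barrier and the three distances C8-Ha, O2-Hb and Hb-Ha at the transition state.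

Begin with the drawings. The reactant `N/N=C\N[CH:8]=[O:2]` carries a formyl group on a nitrogen, and that nitrogen is itself attached to the carbon of a hydrazone unit. The formyl carbon is C8 and its oxygen is O2. The other reactant is dihydrogen, with atoms Hb and Ha. In the product `N/N=C\N[CH2:8][OH:2]` the carbon C8 bears Ha and the oxygen O2 bears Hb. So C8-Ha forms, O2-Hb forms, and Hb-Ha breaks. The bond C8-O2 drops to a single bond. The four reacting atoms close a ring of four at the saddle point.

What can be said without a computer? The forecaster reasoned that a four-membered arrangement of this kind should be costly, since dihydrogen would have to be stretched strongly before either new bond could pay anything back. It thought that the overlap in such a ring should be poor. The forecaster argued that the nitrogen lone pair would make C8 a weaker electrophile than an aldehyde carbon, which should push the barrier up, though it thought that the hydrazone substituent would offset part of this. On geometry, the forecaster pictured a polarised saddle point. It expected Hb to behave as a proton and to sit close to O2, while it expected the hydride-like Ha to stand further from C8.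

Now the height. The calculation gives a barrier in electronic energy at B3LYP-D3/TZVP in the gas phase (above the separate reactants, each as the data set optimised it on its own) that comes to 70.5 kcal/mol. On the barrier: the blind forecast of 75.0 kcal/mol for the barrier in electronic energy at B3LYP-D3/TZVP in the gas phase (above the separate reactants, each as the data set optimised it on its own) was 4.5 kcal/mol too high. For the balance between the two sides the calculation gives a reaction energy in electronic energy at B3LYP-D3/TZVP in the gas phase (between the molecules of the two sides, each as the data set optimised it on its own) that comes to -7.9 kcal/mol. For the way back the calculation gives a 78.4 kcal/mol reverse barrier in electronic energy at B3LYP-D3/TZVP in the gas phase (above the product as the data set optimised it on its own).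

Next the geometry of the ring. The calculated saddle point shows lengths of 2.01 Å for C8-Ha and 1.11 Å for O2-Hb and 1.28 Å for Hb-Ha at the transition state. On the carbon side: the forecast of 1.45 Å for C8-Ha was 0.56 Å too short. On the oxygen side: the forecast of 1.25 Å for O2-Hb was 0.14 Å too long, which counts as a hit.

How far has each bond changed in that one picture? A word on terms: by bond order is meant the Wiberg bond order in the IAO basis, by charge the IAO charge, at B3LYP-D3(BJ)/def2-SVP on the data set's geometries. On the two new bonds: the bond order of C8-Ha at the transition state, 0.25, is smaller than that of O2-Hb, 0.51. As shares of the whole change, C8-Ha has made 27% of its change in bond order at the transition state, and O2-Hb has made 60% of its change in bond order. For dihydrogen itself, Hb-Ha has made 71% of its change in bond order. Averaged over the ring, the three forming and breaking bonds have made 52% of their change in bond order on average, and this is a central transition state.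

Is the ring polarised? On the two hydrogens the calculation finds a charge of -0.44 e on Ha at the transition state and a charge of 0.30 e on Hb. The formyl atoms carry a charge of -0.50 e on O2 and a charge of 0.30 e on C8.

The answer: a barrier of 70.5 kcal/mol in electronic energy at B3LYP-D3/TZVP in the gas phase (above the separate reactants, each as the data set optimised it on its own); C8-Ha at 2.01 Å and O2-Hb at 1.11 Å and Hb-Ha at 1.28 Å at the transition state.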